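Notes to self on one step, drawn in full: `C(C(F)(F)F)O[C@]([NH2+:1]CCC)([O-:2])C1[C@@H](CCC=1)N(C)CCC=C(c1c(ccs1)C)c1sccc1C.[nH:10]1cccc[c:6]1=[O:7]>>Cc1ccsc1C(=CCCN([C@H]1C([C@@]([OH:2])(OCC(F)(F)F)[NH:1]CCC)=CCC1)C)c1c(C)ccs1.c1cc[c:6]([OH:7])[n:10]c1`.

Looking at these structures, the forecaster thought that the charge-separated adduct should be very high in energy in the gas phase. It reasoned that neutralising both charges would release a great deal of energy. The forecaster pictured the pyridone bridging the two charged sites. The forecaster reasoned that the alkoxide was a far stronger base than the pyridone anion. It thought the pyridone proton fairly acidic, so H10 should move first and almost without cost. It expected H10 to sit mostly on O2 at the saddle. The forecaster judged the ammonium proton H1 to be less acidic, probably mistakenly, since an ammonium N-H is normally more acidic than that of a neutral pyridone. It reasoned that O7 would become strongly basic only once the pyridone had lost H10. The forecaster concluded that H1 should be partly transferred at the saddle point, with N1-H1 stretched. The forecaster assumed that the cost would come mainly from reorganising the ring of weak contacts and from stretching these bonds. It expected the gain from neutralisation to offset part of that cost.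

Now the drawing itself. As drawn, the step is a proton relay via 2-pyridone that turns a zwitterionic tetrahedral adduct into the neutral one. One tetrahedral carbon bears N1, O2, the trifluoroethoxy group and a five-membered ring. N1 carries the positive charge and H1, and O2 carries the negative charge. In the pyridone, H10 sits on N10 and O7 is doubly bonded to C6. Two bonds form, O2-H10 and H1-O7, and two break, N1-H1 and N10-H10. None of these lies in the side chain with the two methylthiophene rings. In the products, N1 is neutral, O2 has the former H10 and O7 has the former H1.

Now to the calculation. Energies and structures come from OrbMol v2 (a neural network potential). Barriers count from the reactant-side minimum, as gas-phase electronic energy; at the start of the path the molecules form a single complex.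

On the energy balance of the step, the computation yields a reaction energy of -2.4 kcal/mol between the two end minima, with the products still together as one complex. At this level, and between these minima, the step releases less energy than the forecaster expected. The climb itself is a barrier that comes to 4.0 kcal/mol. The blind forecast of 3.0 kcal/mol for the barrier lies 1.0 kcal/mol under the calculated value. The start is one located arrangement of the partners, in one conformer, which need not be the lowest.

Next, the geometry around H10. The optimised structures have N10-H10 of length 1.06 Å at the reactant end and N10-H10 measuring 1.36 Å at the saddle point. On the side of O2, they have O2-H10 of length 0.99 Å at the path's end and O2-H10 measuring 1.15 Å at the saddle point. The guess of 1.10 Å for O2-H10 is 0.05 Å shorter than the calculated value.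

A note on terms before going further: the Wiberg bond orders were taken from GFN2-xTB. The two bonds to H10 come out with an O2-H10 bond order of 0.51 in the transition state and an N10-H10 bond order of 0.35.

Now H1. The bond to O7 shows an H1-O7 separation of 1.00 Å in the path's last minimum and H1-O7 measuring 1.50 Å in the transition state. For the two forming bonds side by side, O2-H10 in the transition state, 1.15 Å, is shorter than H1-O7, 1.50 Å. The bond orders around H1 are an H1-O7 bond order of 0.19 in the transition state and an N1-H1 bond order of 0.69. Inside the pyridone, the link between C6 and O7 has an O7-C6 bond order of 1.38.

Last item, the bond from N1 to H1, where the optimised structures have N1-H1 at 1.04 Å at the path's reactant end and N1-H1 measuring 1.10 Å in the transition structure. The forecast of 1.20 Å for N1-H1 is 0.10 Å longer than the calculated value. The potential was built to copy ωB97M-V in def2-TZVPD. One shift fitted to DFT on similar steps lowered the energy of the saddle point by three tenths of a kcal/mol. Electronic energies hold no zero-point energy, and a hydrogen moves in this step.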